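How high is the barrier of this step, and is there just one number for it?

Begin with the drawing. In `CCOC(=O)/[CH:8]=[CH:9]/[CH2:1][O:5][C:7](C(F)(F)F)=[NH:3]>>CCOC(=O)[C@@H:8]([CH:9]=[CH2:1])[NH:3][C:7](C(F)(F)F)=[O:5]`, C8 carries the ethyl ester group and is doubly bonded to C9, C1 is a methylene end bonded to O5, and C7 carries the trifluoromethyl group. C7 also holds O5 by a single bond and N3 by a double bond. Across the arrow, N3-C8 forms and O5-C1 breaks. C1-C9 rises to a double bond and C9-C8 drops to a single bond. C7-O5 rises to a double bond and N3-C7 drops to a single bond.

The step drawn here, read from left to right, is a [3,3]-sigmatropic rearrangement of an allylic imidate to an amide (the Overman type).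

From the structures alone, a forecaster reasoned as follows. The forecaster mistook C8 for the end of the double bond that the ester makes electron-poor, which is really the β carbon C9, and reasoned from that premise that a polarised saddle point would gain a little. It expected the conjugation of the ester with the double bond to be partly lost, at some cost. The forecaster thought the trifluoromethyl group would make N3 a weaker nucleophile. On the energy of the whole step, the forecaster argued that swapping the imidate's bonds for those of an amide would release a lot of energy. It thought the amide would gain further from delocalisation of the nitrogen lone pair into the carbonyl. It expected the lost conjugation to take back some of that gain.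

Now to the calculation. Its saddle point is a chair, with the six ring atoms lying roughly as in the chair form of cyclohexane. For energies we need one convention: unless the sentence names something else, read every energy as electronic energy at ωB97M-V/def2-TZVP on geometries from B3LYP-D3(BJ)/def2-SVP in the gas phase and every barrier as measured from the reactant at its lowest located minimum. The calculation finds a barrier that comes to 40.0 kcal/mol above the reactant at its lowest located minimum, in electronic energy at ωB97M-V/def2-TZVP//B3LYP-D3(BJ)/def2-SVP in the gas phase. Concerning this height, the blind forecast of 29.0 kcal/mol for the barrier in electronic energy above the reactant at its lowest located minimum at ωB97M-V/def2-TZVP//B3LYP-D3(BJ)/def2-SVP in the gas phase came out 11.0 kcal/mol too low.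

So is that the one number? Let us vary the level alone. On the geometries optimised at B3LYP-D3(BJ)/def2-SVP, the saddle point's and those of the minima on both sides, the barrier in electronic energy above the reactant at its lowest located minimum in the gas phase comes to 34.1 kcal/mol at B3LYP-D3(BJ)/def2-SVP, 37.3 kcal/mol at B3LYP/6-31G(d), 38.0 kcal/mol at PBE0-D3(BJ)/def2-TZVP, 39.4 kcal/mol at ωB97X-D/6-311+G(d,p) and 40.0 kcal/mol at ωB97M-V/def2-TZVP.

Each of these can also be read as a shift from the level that made the geometries. With B3LYP-D3(BJ)/def2-SVP as the reference, B3LYP/6-31G(d)//B3LYP-D3(BJ)/def2-SVP gives a barrier, counted from the reactant at its lowest located minimum, that is 3.2 kcal/mol higher, in electronic energy in the gas phase. Next in the row, with B3LYP-D3(BJ)/def2-SVP as the reference, PBE0-D3(BJ)/def2-TZVP//B3LYP-D3(BJ)/def2-SVP gives a barrier, counted from the reactant at its lowest located minimum, that is 3.9 kcal/mol higher, in electronic energy in the gas phase. Then, with B3LYP-D3(BJ)/def2-SVP as the reference, ωB97X-D/6-311+G(d,p)//B3LYP-D3(BJ)/def2-SVP gives a barrier, counted from the reactant at its lowest located minimum, that is 5.3 kcal/mol higher, in electronic energy in the gas phase.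

Last comes the medium, with two continuum models for each of two solvents. The barrier, counted from the reactant at its lowest located minimum, falls by 1.6 kcal/mol on the way from the gas phase into a conductor-like polarizable continuum model of acetonitrile, at B3LYP-D3(BJ)/def2-SVP, in electronic energy. With the second model, the barrier, counted from the reactant at its lowest located minimum, falls by 2.0 kcal/mol on the way from the gas phase into the SMD (solvation model based on density) continuum model of acetonitrile, at B3LYP-D3(BJ)/def2-SVP, in electronic energy. The other solvent comes next: the barrier, counted from the reactant at its lowest located minimum, moves by 0.8 kcal/mol on the way from the gas phase into a conductor-like polarizable continuum model of toluene, at B3LYP-D3(BJ)/def2-SVP, in electronic energy: the two values count as about the same. Its second model gives this: the barrier, counted from the reactant at its lowest located minimum, moves by 0.8 kcal/mol on the way from the gas phase into the SMD (solvation model based on density) continuum model of toluene, at B3LYP-D3(BJ)/def2-SVP, in electronic energy: the two values count as about the same.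

Where does the step lead? The path ends with a reaction energy of -12.6 kcal/mol between the minima at the two ends of the path, in electronic energy at ωB97M-V/def2-TZVP//B3LYP-D3(BJ)/def2-SVP in the gas phase. It also carries a reaction energy of -14.9 kcal/mol between the minima at the two ends of the path, in electronic energy at B3LYP-D3(BJ)/def2-SVP in the gas phase. The calculation further has a reaction energy of -14.6 kcal/mol between the reactant and the product, each at its lowest located minimum, in electronic energy at ωB97M-V/def2-TZVP//B3LYP-D3(BJ)/def2-SVP in the gas phase. The blind forecast of -17.0 kcal/mol for the reaction energy in electronic energy between the reactant and the product, each at its lowest located minimum at ωB97M-V/def2-TZVP//B3LYP-D3(BJ)/def2-SVP in the gas phase came out 2.4 kcal/mol too low.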